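`CC(C)[C:7]#[N+:9][O-:1].CC[C:3]#[CH:4]`

How high is the barrier for this step, and how far apart do the levels of theory put it?

Let us begin with the ring of atoms in which the bonds change: at the saddle point the reacting atoms O1, N9, C7, C4 and C3 form a ring of five atoms, and you can find each of them in the reaction as drawn, `CC(C)[C:7]#[N+:9][O-:1].CC[C:3]#[CH:4]>>CC[c:3]1[o:1][n:9][c:7](C(C)C)[cH:4]1`. As drawn, from left to right, this step is a 1,3-dipolar cycloaddition of a nitrile oxide to an alkyne.

Now read the two partners slowly. In `CC(C)[C:7]#[N+:9][O-:1]`, C7 carries the isopropyl group and is drawn with a triple bond to N9. N9 holds the positive formal charge, and O1, bonded to N9, holds the negative one. In `[CH:4]#[C:3]CC`, C3 carries the ethyl group and is joined by a triple bond to C4, the end of the chain, which keeps its hydrogen. Two bonds form, C7-C4 and O1-C3. Walk around the ring of the product `CC[c:3]1[cH:4][c:7](C(C)C)[n:9][o:1]1` and you pass C3, O1, N9, C7, C4 and arrive back at C3, with the ethyl group on C3 and the isopropyl group on C7.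

The saddle point and the minima on both sides were optimised at B3LYP-D3(BJ)/def2-SVP, and every other level here is a single point on those geometries. So two questions stand open. What does each level give for the barrier, and how far does each number lie from that of the geometry's own level?

Here the level is B3LYP-D3(BJ)/def2-SVP in the gas phase, energies are told in electronic energy and a barrier is measured from the separated molecules, save where something else is named. For the saddle point of this step, the calculation gives a barrier that comes to 9.8 kcal/mol above the separated molecules, in electronic energy at B3LYP-D3(BJ)/def2-SVP in the gas phase. Another basis set on these structures yields a barrier that comes to 8.2 kcal/mol above the separated molecules, in electronic energy at B3LYP-D3(BJ)/6-31G(d)//B3LYP-D3(BJ)/def2-SVP in the gas phase. A second functional brings a barrier that comes to 10.1 kcal/mol above the separated molecules, in electronic energy at PBE0-D3(BJ)/def2-SVP//B3LYP-D3(BJ)/def2-SVP in the gas phase. A third functional comes with two basis sets, and the first of them yields a barrier that comes to 15.0 kcal/mol above the separated molecules, in electronic energy at ωB97X-D/6-311+G(d,p)//B3LYP-D3(BJ)/def2-SVP in the gas phase. Its second basis set brings a barrier that comes to 16.1 kcal/mol above the separated molecules, in electronic energy at ωB97X-D/def2-TZVP//B3LYP-D3(BJ)/def2-SVP in the gas phase.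

And what separates the two ends of the step, the partners and the finished ring? Here the calculation finds a -82.5 kcal/mol reaction energy between the separate, relaxed molecules of the two sides, in electronic energy at B3LYP-D3(BJ)/def2-SVP in the gas phase. The other basis set brings a -86.2 kcal/mol reaction energy between the separate, relaxed molecules of the two sides, in electronic energy at B3LYP-D3(BJ)/6-31G(d)//B3LYP-D3(BJ)/def2-SVP in the gas phase. Next in the row stands a -90.1 kcal/mol reaction energy between the separate, relaxed molecules of the two sides, in electronic energy at PBE0-D3(BJ)/def2-SVP//B3LYP-D3(BJ)/def2-SVP in the gas phase. The third functional has a -83.0 kcal/mol reaction energy between the separate, relaxed molecules of the two sides, in electronic energy at ωB97X-D/6-311+G(d,p)//B3LYP-D3(BJ)/def2-SVP in the gas phase, and with its second basis set there is a -82.5 kcal/mol reaction energy between the separate, relaxed molecules of the two sides, in electronic energy at ωB97X-D/def2-TZVP//B3LYP-D3(BJ)/def2-SVP in the gas phase.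

Return now to the barrier and set each single point beside the geometry's own level, in the same order. In electronic energy in the gas phase, the change from B3LYP-D3(BJ)/def2-SVP to B3LYP-D3(BJ)/6-31G(d)//B3LYP-D3(BJ)/def2-SVP lowers the barrier, counted from the separated molecules, by 1.6 kcal/mol. For the second functional, in electronic energy in the gas phase, the change from B3LYP-D3(BJ)/def2-SVP to PBE0-D3(BJ)/def2-SVP//B3LYP-D3(BJ)/def2-SVP moves the barrier, counted from the separated molecules, by 0.3 kcal/mol: the two values count as about the same. Then comes the third functional with its two basis sets. In electronic energy in the gas phase, the change from B3LYP-D3(BJ)/def2-SVP to ωB97X-D/6-311+G(d,p)//B3LYP-D3(BJ)/def2-SVP raises the barrier, counted from the separated molecules, by 5.2 kcal/mol. In electronic energy in the gas phase, the change from B3LYP-D3(BJ)/def2-SVP to ωB97X-D/def2-TZVP//B3LYP-D3(BJ)/def2-SVP raises the barrier, counted from the separated molecules, by 6.3 kcal/mol.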